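`C[SiH:4](C)[CH2:9]/[CH:1]=[CH:7]/[N+](=O)[O-]>>C[SiH:4](C)[C@H:7]([N+](=O)[O-])[CH:1]=[CH2:9]`

`CC(C)C/[CH:7]=[CH:1]/[CH2:9][SiH:4](C)C>>CC(C)C[C@H:7]([CH:1]=[CH2:9])[SiH:4](C)C`

Each of the two reactions drawn here, read from left to right, is a 1,3-silyl shift of an allylsilane.

The single change between the two structures is the group on C7: a nitro group in the nitro member, an isobutyl group in the isobutyl member. In the nitro member this group is bound to C7 through its nitrogen atom, which carries a formal positive charge, with a formal negative charge on one oxygen; in the isobutyl member it is bound through a methylene carbon. The rest of the two reactants is identical. Each holds the allyl unit C9, C1, C7, with a trans double bond between C1 and C7. On the methylene end C9 sits a dimethylsilyl group, whose silicon Si4 also bears one hydrogen. In both reactions the Si4-C7 bond forms and the Si4-C9 bond breaks. The C9-C1 bond rises to a double bond, and the C1-C7 bond drops to a single bond. The changed group stands directly on C7, an atom that gains a bond to silicon. In each product C7 bears Si4, the changed group, one hydrogen and a vinyl group made of C1 and C9, and C7 is a stereocentre with the configuration drawn.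

Gaps of 1.0 kcal/mol or less are left uncalled; the numbers compared are electronic energies in the gas phase; the zero of both barriers is the reactant at its lowest located minimum; the energies at both levels rest on the geometries optimised at B3LYP-D3(BJ)/def2-SVP.

The nitro member's barrier stands at 42.8 kcal/mol and the isobutyl member's at 51.3 kcal/mol at B3LYP-D3(BJ)/def2-SVP; between the two lies a gap of 8.5 kcal/mol, the nitro member being the lower.

At ωB97M-V/def2-TZVP the calculation gives 42.7 kcal/mol for the nitro member and 48.9 kcal/mol for the isobutyl member; the nitro member's is the lower by 6.2 kcal/mol.

The nitro member's barrier moves by -0.1 kcal/mol from B3LYP-D3(BJ)/def2-SVP to ωB97M-V/def2-TZVP, the isobutyl member's by -2.4 kcal/mol: the gap (the isobutyl member's barrier less the nitro member's) goes from +8.5 kcal/mol to +6.2 kcal/mol and so moves by 2.3 kcal/mol.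

With 245 pairs of 186 reactions of this class counted, 0.8 kcal/mol is the median size of a barrier's move and 0.5 kcal/mol that of a gap's; eight of ten gaps move by 1.5 kcal/mol or less; among the 158 pairs with a called gap at B3LYP-D3(BJ)/def2-SVP the order is the same at ωB97M-V/def2-TZVP for 135, the other way round for none and too close to call for 23; this pair is one of those counted.

Turning to a further pair of the class, the gap at B3LYP-D3(BJ)/def2-SVP stands for the gap at ωB97M-V/def2-TZVP, give or take 1.5 kcal/mol in eight cases of ten; a single barrier moves further, though by less than twice as much: 0.8 kcal/mol in the median against 0.5 kcal/mol; what is counted is how the change of level carries through a pair, not the error of either level.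

With 2.3 kcal/mol, the move of this pair's gap lies beyond the 1.5 kcal/mol that eight of ten keep; the nitro member has the lower barrier at B3LYP-D3(BJ)/def2-SVP and at ωB97M-V/def2-TZVP alike: the order holds.

How often such an estimate holds was counted on some computed cases of the class; for further cases it may hold less often.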